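`C[N-:1][N+:4]#[C:5]C(F)(F)F.CC(C)([N+](=O)[O-])[CH:7]=[O:3]`

How far along its path does the saddle point of this step lie, and where does that place it among the steps of its class?

Start with the ring in which the bonds change: at the saddle point the reacting atoms N1, N4, C5, O3 and C7 stand in a ring of five, in that order around it, and the reaction as drawn is `C[N-:1][N+:4]#[C:5]C(F)(F)F.CC(C)([N+](=O)[O-])[CH:7]=[O:3]>>CC(C)([N+](=O)[O-])[C@H:7]1[N:1](C)[N:4]=[C:5](C(F)(F)F)[O:3]1`. As drawn, from left to right, this step is a 1,3-dipolar cycloaddition of a nitrile imine to a carbonyl group.

Now take the two molecules one at a time and read each off its drawing. The nitrile imine `C[N-:1][N+:4]#[C:5]C(F)(F)F` is an open chain. A methyl group sits on N1, which carries a negative formal charge. N1 is joined to N4, which carries a positive formal charge, and N4 is joined by a triple bond to C5. C5 bears a trifluoromethyl group. The chain therefore has N1 at one reacting end, C5 at the other and N4 in the middle.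

The carbonyl partner `CC(C)([CH:7]=[O:3])[N+](=O)[O-]` has C7 joined to O3 by a double bond, and C7 carries one hydrogen. Right next to C7 stands a carbon with no hydrogen on it, and this carbon bears two methyl groups and a nitro group. O3 carries nothing beyond its bond to C7.

Next, compare the two sides atom by atom. Two bonds form: C5-O3 and N1-C7. Each new bond joins one end of the chain to one atom of the carbonyl group, and that closes the ring of the product, `CC(C)([N+](=O)[O-])[C@H:7]1[N:1](C)[N:4]=[C:5](C(F)(F)F)[O:3]1`. C5-N4 is drawn as a triple bond in the nitrile imine and as a double bond in the product. O3-C7 drops to a single bond. The formal charges on N1 and N4 are absent from the drawn product, while the nitro group stands as drawn on both sides.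

Look also at what each atom carries in the product. N1 keeps its methyl group and C5 keeps its trifluoromethyl group. C7 now has four different neighbours: O3, N1, its hydrogen and the carbon with the two methyl groups and the nitro group.

The path runs from the saddle point down to both ends, and along it we can ask how far each new bond has come.

Energies are electronic, at B3LYP-D3(BJ)/def2-SVP in the gas phase, counted from the complex of the two partners; how far a bond has come means the share made of its change in Wiberg bond order between the path's two ends. 8.6 kcal/mol is the barrier, -45.0 kcal/mol the reaction energy. At the saddle point C5-O3 measures 2.07 Å (bond order 0.25) and N1-C7 measures 2.13 Å (bond order 0.33). The 62 steps of its class, computed alike, have a median of 26% for how far the two forming bonds have come at the saddle point, and eight of ten lie between 25% and 29%; here it is 27% on the mean: this step lies inside that span. Halved at the median of their reaction energies, -43.1 kcal/mol, these steps show a median of 26% at the saddle points of the more downhill half and of 27% in the other half: within a point of each other: in this class the two halves do not part; this step is of the more downhill half. Its class beside two others computed alike, in the order of their median reaction energies; each gives that median and the median of how far the bonds have come at the saddle points: this step's own class, 62 steps: -43.1 kcal/mol, 26%; 60 steps of the kind a 1,3-dipolar cycloaddition of a nitrone to a nitrile: -16.6 kcal/mol, 40%; 58 steps of the kind a loss of dinitrogen from a diazirine to a carbene: +3.0 kcal/mol, 39%. On a next step of this step's class allow for 3 points to either side of the class's median: eight of ten or more of its steps lie within that. For steps of this kind the more reliable ωB97M-V/def2-TZVP puts the reaction energy about 8 kcal/mol lower than B3LYP-D3(BJ)/def2-SVP does, which would make it about -53 kcal/mol for this step. At ωB97M-V/def2-TZVP the median reaction energy for this step's class would be about -51 kcal/mol in place of -43.1 kcal/mol. At ωB97M-V/def2-TZVP the median reaction energy for the loss of dinitrogen from a diazirine to a carbene would be about -2 kcal/mol in place of +3.0 kcal/mol, so over half of the steps counted for it are downhill, not uphill.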